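Notes to self on what "the barrier" means for this cycloaddition. Start from the drawings. The nitrone `C=CC[N+:1](=[CH2:8])[O-:7]` has a methylene carbon C8 double-bonded to N1, an oxide oxygen O7 on the same nitrogen, and an allyl group on N1 that takes no part. The alkyne `C[C:6]#[C:3]SC` is internal: C3 bears a methylthio group, C6 a methyl group. Two bonds form, C8-C6 and O7-C3, and the reacting atoms make a ring of five at the transition state. The product is `C=CCN1CC(C)=C(SC)O1`, with the oxygen next to the sulfur-bearing carbon.

The forecaster reasoned that an internal alkyne with two substituents should react less readily than an alkyne carrying an ester group. It therefore expected a barrier of middling height. For the reaction energy the forecaster argued that two pi bonds would be traded for two sigma bonds, so the step should release a good deal of energy. It thought that the weak nitrogen-oxygen single bond in the new ring would take some of that back.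

Convention before any energy: unless something else is named, an energy here is an electronic energy at ωB97M-V/def2-TZVP on geometries from B3LYP-D3(BJ)/def2-SVP in the gas phase, and a barrier is counted from the separated molecules. For the climb to the saddle point the calculation finds a barrier of 13.7 kcal/mol in electronic energy above the separated molecules at ωB97M-V/def2-TZVP//B3LYP-D3(BJ)/def2-SVP in the gas phase. On the height of the barrier: the blind forecast of 15.0 kcal/mol for the barrier in electronic energy above the separated molecules at ωB97M-V/def2-TZVP//B3LYP-D3(BJ)/def2-SVP in the gas phase came out 1.3 kcal/mol too high, which counts as a hit. Across the whole step there is a -50.9 kcal/mol reaction energy in electronic energy between the separate, relaxed molecules of the two sides at ωB97M-V/def2-TZVP//B3LYP-D3(BJ)/def2-SVP in the gas phase. The blind forecast of -35.0 kcal/mol for the reaction energy in electronic energy between the separate, relaxed molecules of the two sides at ωB97M-V/def2-TZVP//B3LYP-D3(BJ)/def2-SVP in the gas phase came out 15.9 kcal/mol too high.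

Now the starting point of the count. The two partners form a complex on the way in, and from that zero the same saddle point shows a barrier of 19.5 kcal/mol in electronic energy above the complex of the two partners at ωB97M-V/def2-TZVP//B3LYP-D3(BJ)/def2-SVP in the gas phase. At the level of the geometries, counted from the complex of the two partners the barrier in electronic energy at B3LYP-D3(BJ)/def2-SVP in the gas phase is 8.8 kcal/mol higher than counted from the separated molecules. One caution: in a basis of this size each partner borrows the other's basis functions once the two are close, which lowers the complex and the transition state by a few kcal/mol against the separated molecules (basis-set superposition).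

Next the level of theory, same geometries throughout: with the saddle point and the minima on both sides kept as optimised at B3LYP-D3(BJ)/def2-SVP, the barrier in electronic energy above the separated molecules in the gas phase comes to 7.5 kcal/mol at B3LYP-D3(BJ)/def2-SVP, 16.2 kcal/mol at B3LYP/6-31G(d), 11.0 kcal/mol at PBE0-D3(BJ)/def2-TZVP, 11.1 kcal/mol at ωB97X-D/def2-SVP and 13.7 kcal/mol at ωB97M-V/def2-TZVP. Written as shifts for quick reference, in electronic energy in the gas phase, the change from B3LYP-D3(BJ)/def2-SVP to B3LYP/6-31G(d)//B3LYP-D3(BJ)/def2-SVP raises the barrier, counted from the separated molecules, by 8.7 kcal/mol. Likewise, in electronic energy in the gas phase, the change from B3LYP-D3(BJ)/def2-SVP to PBE0-D3(BJ)/def2-TZVP//B3LYP-D3(BJ)/def2-SVP raises the barrier, counted from the separated molecules, by 3.5 kcal/mol, and in electronic energy in the gas phase, the change from B3LYP-D3(BJ)/def2-SVP to ωB97X-D/def2-SVP//B3LYP-D3(BJ)/def2-SVP raises the barrier, counted from the separated molecules, by 3.6 kcal/mol.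

Finally the medium. For the toluene continuum, going from the gas phase to a conductor-like polarizable continuum model of toluene at B3LYP-D3(BJ)/def2-SVP, in electronic energy, raises the barrier, counted from the separated molecules, by 2.0 kcal/mol, and going from the gas phase to the SMD (solvation model based on density) continuum model of toluene at B3LYP-D3(BJ)/def2-SVP, in electronic energy, raises the barrier, counted from the separated molecules, by 2.0 kcal/mol. For acetonitrile, going from the gas phase to a conductor-like polarizable continuum model of acetonitrile at B3LYP-D3(BJ)/def2-SVP, in electronic energy, raises the barrier, counted from the separated molecules, by 3.7 kcal/mol, and going from the gas phase to the SMD (solvation model based on density) continuum model of acetonitrile at B3LYP-D3(BJ)/def2-SVP, in electronic energy, raises the barrier, counted from the separated molecules, by 3.0 kcal/mol.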